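`CCC/[CH:1]=[N+:4]1\CCC(=O)[N-:2]1.C[N:6]=[CH2:9]`

C1-N6 has to form and N2-C9 has to form: those are the two new bonds the drawing demands. C1-N4 drops to a single bond, and N6-C9 drops to a single bond. Nothing on that list is taken on trust yet, so check it against the reaction itself, left side against right: `CCC/[CH:1]=[N+:4]1\CCC(=O)[N-:2]1.C[N:6]=[CH2:9]>>CCC[C@H:1]1[N:4]2CCC(=O)[N:2]2[CH2:9][N:6]1C`.

As drawn, from left to right, this step is a 1,3-dipolar cycloaddition of an azomethine imine to an imine.

On the left stands the dipole, `CCC/[CH:1]=[N+:4]1\CCC(=O)[N-:2]1`. Its five-membered ring holds two nitrogens joined to each other, two methylene groups and a carbonyl group. The formal plus charge sits on N4, the formal minus charge sits on N2, and C1 bears a propyl chain. The carbonyl carbon is bonded to N2. Its partner is the imine `C[N:6]=[CH2:9]`, with a methyl group on N6 and a methylene end at C9. On the right, C1 is bonded to both N4 and N6, and C9 stands between N2 and N6. The product, `CCC[C@H:1]1[N:4]2CCC(=O)[N:2]2[CH2:9][N:6]1C`, has two five-membered rings that share the bond between the two nitrogens.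

The drawing says which atoms end up joined. Energies and distances have to come from the calculation, one check at a time. Energies are given in electronic energy at B3LYP-D3(BJ)/def2-SVP in the gas phase and a barrier is counted from the complex of the two partners, unless something else is named. Charges are IAO charges and bond orders are Wiberg bond orders in the IAO basis.

Start with the atoms that must meet, C1 with N6 and N2 with C9: how far apart are they at the opening of the stretch where these bonds change? The point at 2% of the stretch of the path in which the bonds change has an electronic energy at B3LYP-D3(BJ)/def2-SVP in the gas phase of 3.7 kcal/mol above the complex of the two partners, with 2.67 Å for C1-N6 (bond order 0.05), 2.65 Å for N2-C9 (0.06).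

The path runs in one stage. Its transition state is exo. Where does that transition state lie? The transition state lies at 57% of the stretch of the path in which the bonds change.

How high does it stand? The calculation arrives at a barrier that comes to 13.4 kcal/mol in electronic energy above the complex of the two partners at B3LYP-D3(BJ)/def2-SVP in the gas phase. Beside it stands a barrier that comes to 14.3 kcal/mol in electronic energy above the complex of the two partners at ωB97M-V/def2-TZVP//B3LYP-D3(BJ)/def2-SVP in the gas phase.

How far have the forming bonds come at that transition state? At the transition state the two forming bonds stand, on average, at 42% of their change in bond order; under 40% counts as early and over 60% as late, so it is central; the per cent of the stretch measures something else, the place on the way.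

Take the same two pairs of atoms once more. What do C1-N6 and N2-C9 measure toward the close of the stretch? The point at 98% of the stretch of the path in which the bonds change has an electronic energy at B3LYP-D3(BJ)/def2-SVP in the gas phase of 11.6 kcal/mol below the complex of the two partners, with 1.53 Å for C1-N6 (bond order 0.93), 1.53 Å for N2-C9 (0.91).

The point at 98% of that stretch is not the path's end: its energy stands 11.8 kcal/mol above the minimum at the product end of the path. The step as drawn has a reaction energy of -23.4 kcal/mol in electronic energy between the minima at the two ends of the path at B3LYP-D3(BJ)/def2-SVP in the gas phase.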